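The bonds to be made and broken are read off by their atom labels in `N#CC[N:9]=[N+:6]=[N-:7].CO[C:1]#[CH:2]>>CO[c:1]1[n:9](CC#N)[n:6][n:7][cH:2]1`. As drawn, from left to right, this step is a 1,3-dipolar cycloaddition of an azide to an alkyne. Two bonds form, N9-C1 and N7-C2, and none is drawn as breaking outright. The azide is `N#CC[N:9]=[N+:6]=[N-:7]`, a chain of three nitrogens, N9, N6 and N7, with a formal positive charge on N6 and a formal negative charge on N7. N9 carries a methylene group, and that methylene carries a cyano group. The alkyne is `[CH:2]#[C:1]OC`, with a triple bond between C1 and C2, a methoxy group on C1 and a hydrogen on C2. N9-C1 joins the substituted end of the azide to the methoxy-bearing carbon, and N7-C2 joins the other end of the azide to the carbon with the hydrogen. The product is `CO[c:1]1[cH:2][n:7][n:6][n:9]1CC#N`, a neutral ring of five atoms in the order C1, N9, N6, N7, C2. The methoxy group on C1 and the cyanomethyl group on N9 stand on neighbouring ring atoms. All barriers rest on electronic energies from B3LYP-D3(BJ)/def2-SVP; each barrier stands above the separated molecules; every structure stays as optimised in the gas phase; a solvent model changes the energy alone. In the gas phase this step's barrier is 11.4 kcal/mol; in a conductor-like polarizable continuum model of acetonitrile it is 14.2 kcal/mol; the shift with the change of medium is +2.8 kcal/mol. Looking at all 486 counted steps of this class, the shift of the barrier has +2.0 kcal/mol as its median and +1.0 kcal/mol to +3.1 kcal/mol as the span of eight in ten; this step belongs to those counted and lies within that span. Should a further step of the class come up, its barrier in the gas phase plus 2.0 kcal/mol stands for the one in the conductor-like model of acetonitrile; the margin that goes with the estimate is 1.1 kcal/mol, the farthest that the span runs from its median; that margin is on the change of medium alone; with 1.1 kcal/mol of margin on 2.0 kcal/mol, eight cases of ten share the sign of the shift, while its size runs from +1.0 kcal/mol to +3.1 kcal/mol. Taking this step as the case, 11.4 kcal/mol plus 2.0 kcal/mol is 13.4 kcal/mol, while the conductor-like model of acetonitrile gives 14.2 kcal/mol; the gap, 0.8 kcal/mol, lies inside the margin; with nothing added the gap would be 2.8 kcal/mol.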